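In `CC[C:1](=O)[O:5]/[CH:7]=[N:6]/C(F)F>>CC[C:1](=O)[N:6](C(F)F)[CH:7]=[O:5]`, N6-C1 has to form and O5-C1 has to break, with the carbonyl carbon C1 moving from O5 over to N6. C7-O5 rises to a double bond and C7-N6 drops to a single bond. Read the drawing once more: C7 stays bonded to both O5 and N6 from one end to the other.

That drawing carries a difluoromethyl group on N6. The partner reaction starts from `CC[C:1](=O)[O:5]/[CH:7]=[N:6]/C[Si](C)(C)C`, where a (trimethylsilyl)methyl group stands on N6. Nothing else in the two substrates differs: the propanoyl side on C1 and the hydrogen on C7 are the same in both. The swap sits right on N6, an atom that gains a bond in this step.

A chemist planning this acyl shift has a few plain questions. How high is the barrier with each group on N6? Does the new bond at the nitrogen respond to the swap, or the carbon-oxygen bond that breaks? Where does each member end up?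

Start with the barrier. Energies are given in electronic energy at ωB97M-V/def2-TZVP//B3LYP-D3(BJ)/def2-SVP in the gas phase and a barrier is counted from the reactant at its lowest located minimum, unless something else is named. On that footing, the calculation finds that from the (trimethylsilyl)methyl member to the difluoromethyl member the barrier in electronic energy above the reactant at its lowest located minimum at ωB97M-V/def2-TZVP//B3LYP-D3(BJ)/def2-SVP in the gas phase goes up by 1.5 kcal/mol, from 23.8 kcal/mol to 25.3 kcal/mol.

Now for the two transition states, where bond orders are Wiberg bond orders in the IAO basis, at B3LYP-D3(BJ)/def2-SVP. The swapped group stands on N6. The bond to look at next is N6-C1, the new link from that nitrogen to the carbonyl carbon. Here the two members are about the same in the mean share of their change in bond order that the two forming and breaking bonds have made and the share of its change in bond order that N6-C1 has made, all at the transition state.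

Then comes O5-C1, the bond that breaks. In the computed structures, the share of its change in bond order that O5-C1 has made at the transition state of the (trimethylsilyl)methyl member, 50%, is smaller than that at the transition state of the difluoromethyl member, 59%. Taking the difluoromethyl member on its own, O5-C1 is further along than N6-C1 at the transition state of the difluoromethyl member.

How evenly do the two bonds change in each member? The synchronicity at the transition state of the difluoromethyl member, 0.77, is smaller than that at the transition state of the (trimethylsilyl)methyl member, 0.88. And where does each saddle point stand on the road from reactant to product? In the calculation, the transition state is central in both members.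

Both products, such as `CC[C:1](=O)[N:6]([CH:7]=[O:5])C(F)F`, have N6 bonded to C1, to C7 and to the varied group, with a carbon-oxygen double bond at C7. For the whole step, the reaction energy in electronic energy between the reactant and the product, each at its lowest located minimum at ωB97M-V/def2-TZVP//B3LYP-D3(BJ)/def2-SVP in the gas phase for the (trimethylsilyl)methyl member, -14.9 kcal/mol, is lower than that for the difluoromethyl member, -10.9 kcal/mol.

A last check on the pair of barriers comes from the geometry optimisation, where the barrier in electronic energy above the reactant at its lowest located minimum at B3LYP-D3(BJ)/def2-SVP in the gas phase for the (trimethylsilyl)methyl member, 21.4 kcal/mol, is lower than that for the difluoromethyl member, 22.6 kcal/mol.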